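As drawn, the reactant `C/[CH:4]=[C:9](\C)[N:3]=[O:8]` is a chain of four reacting atoms, C4, C9, N3 and O8. C4 carries one methyl group and one hydrogen. C9 carries the other methyl group and is joined to the nitroso nitrogen N3, which in turn is doubly bonded to the terminal oxygen O8. The product `C[CH:4]1[O:8][N:3]=[C:9]1C` holds the same four atoms in a four-membered ring, with both methyl groups still on their carbons. Reading one drawing against the other, C4-O8 forms, C9-C4 drops to a single bond, C9-N3 rises to a double bond, and N3-O8 drops to a single bond. No bond is broken outright.

From the structures alone, the forecaster reasoned that a single new bond and a cyclic shift of electrons should give one passage over one transition state. The forecaster expected the closure of a small ring to be costly, since the chain ends would have to meet while the pi system would be only partly rebuilt. It reasoned that the weaker nitrogen-oxygen bond and the lone pairs on oxygen should ease that cost relative to an all-carbon chain. The methyl groups were expected to help a little as donors, and turning the nitroso group toward C4 was expected to add a little. The forecaster also judged the ring product to be less stable than the open chain, so the saddle point should resemble the product, with the ring close to complete.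

Before the path is followed, two conventions need fixing. For the energies, barriers are counted from the minimum at the reactant end of the path; unless something else is named they are given in electronic energy, in the gas phase, at B3LYP-D3(BJ)/def2-SVP. For the electronic descriptors, the charges are IAO charges and the bond orders are of Wiberg's kind, in the IAO basis.

The quantity to watch throughout is the contact between the carbon end and the oxygen end of the chain. On the reactant side of the summit, at 23% of the stretch of the path in which the bonds change the electronic energy at B3LYP-D3(BJ)/def2-SVP in the gas phase is 26.1 kcal/mol above the minimum at the reactant end of the path, with C4-O8 at 2.21 Å (bond order 0.27). The next matter is where the summit itself stands. According to the calculation, the transition state lies at 45% of the stretch of the path in which the bonds change. Just past that place, the same contact can be inspected again: at 50% of the stretch of the path in which the bonds change the electronic energy at B3LYP-D3(BJ)/def2-SVP in the gas phase is 30.0 kcal/mol above the minimum at the reactant end of the path, with C4-O8 at 2.01 Å (bond order 0.60).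

The top of this profile corresponds to a barrier in electronic energy above the minimum at the reactant end of the path at B3LYP-D3(BJ)/def2-SVP in the gas phase that comes to 30.4 kcal/mol. A single-point refinement on the same geometries yields a barrier in electronic energy above the minimum at the reactant end of the path at ωB97M-V/def2-TZVP//B3LYP-D3(BJ)/def2-SVP in the gas phase that comes to 31.2 kcal/mol. Regarding the height, the blind forecast of 28.0 kcal/mol for the barrier in electronic energy above the minimum at the reactant end of the path at B3LYP-D3(BJ)/def2-SVP in the gas phase came out 2.4 kcal/mol too low.

What remains is how the four bond changes are distributed along the path and where the saddle point falls among them. The blind forecast that the path would run in one stage holds: along the path the bonds change in one stage. On the location of the saddle point, the forecast that the transition state would be late does not hold: judged by how far the bond changes have come, the transition state is central.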